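The bonds to make and break are named by the labels of `Brc1ccc(/[CH:1]=[CH:4]/[O:7][CH2:3][C:8]#[CH:5])cc1>>Brc1ccc([C@H:1]([CH:5]=[C:8]=[CH2:3])[CH:4]=[O:7])cc1`: C1-C5 is to be made, O7-C3 to be broken. As drawn, from left to right, this step is a propargyl Claisen-type [3,3]-sigmatropic rearrangement to an allene.

What is the reactant? It is an enol ether with a propargyl group on its oxygen. C1 and C4 are joined by a double bond. C1 carries a hydrogen and a para-bromophenyl group, and C4 carries a hydrogen and O7. O7 links C4 to the methylene carbon C3. C3 is joined to C8, the inner carbon of a terminal alkyne, and the outer carbon of that alkyne, C5, carries a hydrogen.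

Which atoms react? There are six: C1, C4, O7, C3, C8 and C5. In the reactant they make an open chain in that order, with C1 and C5 at its two ends. At the saddle point the reacting atoms form a ring of six atoms.

What becomes of the bonds along this chain? C1-C5 forms and O7-C3 breaks. C4-O7 rises to a double bond, and C1-C4 drops to a single bond. C3-C8 rises to a double bond, and C8-C5 drops from a triple to a double bond.

What is new in the product? It holds an aldehyde and an allene, both attached to C1. C1 is now a saturated stereocentre, drawn with one configuration, and bears its hydrogen, the para-bromophenyl group, the aldehyde carbon C4 and the allene end C5. The other allene end, C3, is a terminal methylene.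

Gas phase, electronic energies, barriers from the reactant at its lowest located minimum; the geometries come from B3LYP-D3(BJ)/def2-SVP. The barrier of this step: 30.1 kcal/mol at B3LYP/def2-SVP; 26.8 kcal/mol at B3LYP-D3(BJ)/def2-SVP; the move, -3.3 kcal/mol. The 177 steps of its class computed alike show -2.6 kcal/mol in the median for that change, eight of ten between -4.3 kcal/mol and -1.2 kcal/mol: this step lies inside that span. In eight of ten or more of these steps the class's median, added to the barrier at B3LYP/def2-SVP, gave the barrier at B3LYP-D3(BJ)/def2-SVP to within 1.7 kcal/mol: on a next step of the class computed alike allow for that much. This step's own sum, 27.5 kcal/mol, misses its barrier at B3LYP-D3(BJ)/def2-SVP by 0.7 kcal/mol: within the allowance; without the median added the miss is 3.3 kcal/mol; this step is itself among the 177 steps counted.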